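The forecaster's first thought was that a ring of four reacting atoms should be a costly way to take a molecule apart. The starting molecule is `C=[CH:4][CH:1](N)[O:8][N:7]=O`. C1 carries an amino group, a vinyl group that begins at C4, and O8, which is bonded to N7 of the nitrite end. The products are `N[CH:1]=[O:8]` and `C=[CH:4][N:7]=O`. To get there C1-C4 breaks, O8-N7 breaks, and C4-N7 forms as a new bond.

What would bring the cost down? The forecaster reasoned that the bond from O8 to N7 should be weak and cheap to stretch. It reasoned that the amino group would push electron density toward O8 as the carbonyl group develops. The forecaster mistakenly thought that the vinyl group would spread whatever character builds up on C4 over the terminal carbon, so that the cleavage at C1 would be helped from both ends; in fact C4 is vinylic, not allylic, and a charge or radical left on it by the cleavage would lie outside the π system. With these presumed aids the barrier was expected to stay below what an unassisted four-centre process would demand.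

How would the saddle point look? The forecaster expected C1-C4 to be stretched beyond a single bond but still holding. It expected the new contact from C4 to N7 to be the longer of the two distances, since N7 would reach C4 only as O8 lets go of it. The forecaster argued that the favourable products would not shift the geometry toward the reactant side, because three bonds would have to rearrange before the carbonyl stabilisation could be collected. With one bond pictured as partly broken and the other as partly made, the transition state was expected to be central.

Now the geometry of the optimised structures, beginning with the carbon-carbon bond. The calculation has C1-C4 at 1.50 Å at the reactant end of the path, and the saddle point shows C1-C4 at 1.87 Å at the transition state. For this distance, the forecast of 2.05 Å for C1-C4 came out 0.18 Å too long.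

The next question is the new carbon-nitrogen bond. The same structure has C4-N7 at 1.95 Å, and at the far side of the path the calculation leaves C4-N7 at 1.44 Å at the product end of the path. The blind forecast of 2.15 Å for C4-N7 at the transition state came out 0.20 Å too long.

The third bond of the ring, for which the forecaster committed to no length, is O8-N7. The computed path starts with O8-N7 at 1.38 Å at the reactant end of the path and reaches O8-N7 at 1.87 Å at the transition state.

How far has each bond come? A word on terms: by bond order is meant the Wiberg bond order in the IAO basis, by charge the IAO charge. In these terms C1-C4 stands at 47% of its change in bond order at the transition state, and C4-N7 stands at 39% of its change in bond order. For the nitrite bond, O8-N7 stands at 60% of its change in bond order. The carbon-oxygen bond of the ring appears with a C1-O8 bond order of 1.23. Over the ring, on average the three forming and breaking bonds stand at 49% of their change in bond order. As to where the saddle point lies, the blind forecast that the transition state would be central holds: the transition state is central.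

What happens to the charge on the oxygen atom? The analysis places -0.25 e on O8 at the reactant end of the path and -0.46 e on O8 at the transition state. On the carbon atom next to it there is 0.16 e on C1 at the reactant end of the path and then 0.27 e on C1 at the transition state.

What is the form of the path as a whole? In the calculation the path runs in two stages through a single transition state, with no minimum between them.

The energies remain. The convention comes first: unless something else is named, an energy here is an electronic energy at B3LYP-D3(BJ)/def2-SVP in the gas phase, and a barrier is counted from the minimum at the reactant end of the path. From end to end, the fragmentation has a reaction energy of -13.4 kcal/mol in electronic energy between the minima at the two ends of the path at B3LYP-D3(BJ)/def2-SVP in the gas phase. How high is the climb? The four-membered saddle point stands for a barrier in electronic energy above the minimum at the reactant end of the path at B3LYP-D3(BJ)/def2-SVP in the gas phase that comes to 40.0 kcal/mol. Against that figure, the blind forecast of 36.0 kcal/mol for the barrier in electronic energy above the minimum at the reactant end of the path at B3LYP-D3(BJ)/def2-SVP in the gas phase came out 4.0 kcal/mol too low. On the same geometries the more reliable ωB97M-V/def2-TZVP gives this step a barrier of 48.3 kcal/mol.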